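Look at the two molecules on the board: `Brc1ccc(C[C:6]#[CH:9])cc1` and `C[S:7][OH:1]`. Start with the alkyne. Its triple bond joins C6 and C9. C6 carries a methylene group, and on that methylene stands a benzene ring with a bromine para to it. C9 carries one hydrogen and nothing else. Now the sulfur molecule: S7 carries a methyl group and O1, and O1 carries H1. What can you read from that? The alkyne offers two different carbons, and the sulfur molecule brings one sulfur and one hydrogen to put on them. Which goes where? There are two ways to do it.

One way is drawn here: `Brc1ccc(C[C:6]#[CH:9])cc1.C[S:7][OH:1]>>C[S@@:7]([C:6](Cc1ccc(Br)cc1)=[CH2:9])=[O:1]`. S7 goes to C6 and H1 goes to C9: C6-S7 forms, C9-H1 forms and O1-H1 breaks, in the same step. The other way is this: `Brc1ccc(C[C:6]#[CH:9])cc1.C[S:7][OH:1]>>C[S@:7](/[CH:9]=[CH:6]/Cc1ccc(Br)cc1)=[O:1]`. Now S7 goes to C9 and H1 goes to C6: C9-S7 forms, C6-H1 forms and O1-H1 breaks, again in the same step. Count them and you get two bonds made and one broken on each route, and C6-C9, drawn triple on the left, is drawn double on the right, while O1-S7 goes from single to double. The fork comes down to which carbon takes the sulfur.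

That leaves three things open. What does each transition state look like? How high is each barrier? And what, at the transition states, sets one route apart from the other?

Fix the yardstick for bond changes now: the bond orders are of Wiberg's kind, in the IAO basis, at B3LYP-D3(BJ)/def2-SVP.

Begin with the route that joins S7 to C6. The optimised structure has 1.45 Å for C9-H1 and 2.37 Å for C6-S7 and 1.16 Å for O1-H1 at the transition state of the sulfur at more substituted carbon path. How far has each new bond come by then? C9-H1 has covered 37% of the way to its product bond order, and C6-S7 has covered 46% of the way to its product bond order. And the hydrogen, which has to let go of O1 as it takes up with C9? At the transition state of the sulfur at more substituted carbon path, O1-H1 and C9-H1 are about equally far along.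

Turn to the route that joins S7 to C9. Here the calculation has 1.45 Å for C6-H1 and 2.35 Å for C9-S7 and 1.16 Å for O1-H1 at the transition state of the sulfur at less substituted carbon path. Again, how far have the new bonds come? C6-H1 has covered 37% of the way to its product bond order, and C9-S7 has covered 47% of the way to its product bond order. What about the hydrogen on this route? At the transition state of the sulfur at less substituted carbon path, O1-H1 and C6-H1 are about equally far along.

Lay the two structures next to each other and one statement covers the shared part: the two paths are about the same in the O1-H1 distance and the share of its change in bond order that O1-H1 has made, all at the transition state. What differs is the carbon each atom meets. On one route S7 meets C6, which carries the methylene group, and H1 meets C9. On the other, S7 meets C9, which carries its one hydrogen, and H1 meets C6.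

Now you need energies, and a convention for them: unless something else is named, an energy here is an electronic energy at ωB97M-V/def2-TZVP on geometries from B3LYP-D3(BJ)/def2-SVP in the gas phase, and a barrier is counted from the separated molecules. How high is each barrier? From the sulfur at less substituted carbon path to the sulfur at more substituted carbon path the barrier in electronic energy above the separated molecules at ωB97M-V/def2-TZVP//B3LYP-D3(BJ)/def2-SVP in the gas phase goes down by 5.5 kcal/mol, from 15.5 kcal/mol to 10.0 kcal/mol. Which route does the calculation put in front? The sulfur at more substituted carbon path is favoured over the sulfur at less substituted carbon path, of the paths computed.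

What about the product side of the two routes? The reaction energy in electronic energy between the separate, relaxed molecules of the two sides at ωB97M-V/def2-TZVP//B3LYP-D3(BJ)/def2-SVP in the gas phase on the sulfur at less substituted carbon path, -32.6 kcal/mol, and that on the sulfur at more substituted carbon path, -32.6 kcal/mol, are about the same. And where does each transition state stand between its reactants and its product? The transition state is central in both paths. Set one last comparison beside the gap you have just seen: the barrier in electronic energy above the separated molecules at B3LYP-D3(BJ)/def2-SVP in the gas phase on the sulfur at more substituted carbon path, 3.6 kcal/mol, is lower than that on the sulfur at less substituted carbon path, 8.7 kcal/mol.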